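The groups on and beside the reacting atoms can be read off the reaction as drawn, `[CH2:5]=[N+:3]=[N-:8].COC(=O)C1=CC(=O)[CH:9]=[CH:6]C1=O>>COC(=O)C1=CC(=O)[C@H:9]2[N:8]=[N:3][CH2:5][C@H:6]2C1=O`. The step drawn here, read from left to right, is a 1,3-dipolar cycloaddition of a diazo compound to an alkene.

On the left stands diazomethane, `[CH2:5]=[N+:3]=[N-:8]`. Its C5 carries two hydrogens and a double bond to N3, which bears the formal positive charge, and the terminal N8 bears the formal negative charge. Its partner, `COC(=O)C1=CC(=O)[CH:9]=[CH:6]C1=O`, is a benzoquinone with a methyl ester group on the ring. C6 and C9 are the two carbons of a ring double bond, and each carries one hydrogen. Each is also bonded to a ketone carbonyl carbon of the ring. The carbonyl carbon beside C6 is attached on its other side to the ring carbon that holds the ester group, while the carbonyl carbon beside C9 is attached to a ring carbon with one hydrogen.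

The right side holds a single molecule, `COC(=O)C1=CC(=O)[C@H:9]2[N:8]=[N:3][CH2:5][C@H:6]2C1=O`. C5-C6 and N8-C9 are the two new bonds, and they join the ends of the chain C5, N3, N8 to the former alkene carbons. C6-C9 drops to a single bond, and C5-N3 drops to a single bond. The product is bicyclic: a ring of five atoms, two of them nitrogen, shares one edge with the six-membered carbocycle. N3 and N8 are joined by a double bond and carry no formal charge. C5 is a methylene group between N3 and C6, and C6 and C9 are stereocentres, each drawn with a defined configuration.

All energies are electronic energies in the gas phase; both levels are run on one set of geometries, from B3LYP-D3(BJ)/def2-SVP; reaction energies are differences between the separate, relaxed molecules of the two sides. For this step the calculation gives a reaction energy of -20.5 kcal/mol at B3LYP/def2-SVP and of -26.5 kcal/mol at B3LYP-D3(BJ)/def2-SVP; the shift is -6.0 kcal/mol. Over 719 counted steps of this class, the same change of level shifts the reaction energy by -7.8 kcal/mol in the median, by -9.7 kcal/mol to -6.3 kcal/mol in eight of ten; this step, one of those counted, lies over that span. With a further step of this class in hand, take 7.8 kcal/mol off its reaction energy at B3LYP/def2-SVP to estimate the one at B3LYP-D3(BJ)/def2-SVP; the margin is 1.9 kcal/mol, as far as that span reaches from the median; what the margin covers is the shift's spread among the counted steps, not the error of either level. On this step: -20.5 kcal/mol less 7.8 kcal/mol gives -28.3 kcal/mol, against -26.5 kcal/mol at B3LYP-D3(BJ)/def2-SVP; 1.8 kcal/mol apart, inside the margin; a step beyond the span's end nearer the median can still lie inside the margin, which is the span's longer side.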